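`[CH:3]#[N+:7][CH2-:2].CS(=O)(=O)[C:6](C)=[CH2:1]`

The job on this step: C3-C1 forms, C2-C6 forms, and C1-C6 drops to a single bond, all in the same step, with nothing broken outright. The whole change, with the reacting atoms labelled, is `[CH:3]#[N+:7][CH2-:2].CS(=O)(=O)[C:6](C)=[CH2:1]>>CS(=O)(=O)[C@:6]1(C)[CH2:2][N:7]=[CH:3][CH2:1]1`.

One reactant is `[CH:3]#[N+:7][CH2-:2]`, a short chain of three heavy atoms. C3 stands at one end and carries a single hydrogen. N7 stands in the middle, bears the formal positive charge and is triple-bonded to C3. C2 stands at the other end as a methylene carbon with the formal negative charge. This molecule has no substituent at all: its two reacting carbons carry hydrogens and nothing else.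

The other reactant is `CS(=O)(=O)[C:6](C)=[CH2:1]`. Its double bond runs between C1, a bare methylene end with two hydrogens and no other group, and C6, which carries no hydrogen. C6 holds two groups: a methyl group and a methylsulfonyl group, attached through its sulfur. That sulfur carries two oxygens and a methyl group of its own.

The product is `CS(=O)(=O)[C@:6]1(C)[CH2:2][N:7]=[CH:3][CH2:1]1`. It holds one five-membered ring of four carbons and one nitrogen, and it is a cyclic imine. C2 is now a ring methylene lying between C6 and N7. N7 carries no formal charge in the drawing, and a double bond joins it to C3, which keeps its one hydrogen. C1 is the other ring methylene, lying between C3 and C6.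

The methyl group and the methylsulfonyl group both stay on C6, outside the ring, and the sulfur keeps its two oxygens and its methyl group. C6 has four different neighbours and is drawn as a stereocentre. Every heavy atom of both reactants ends up in this one neutral product.

This reaction's class has a card, which rests on 30 reactions of our own computing; each is, as drawn, a 1,3-dipolar cycloaddition of a nitrile ylide to an alkene, and has a path that joins its two ends; all of them are computed here along the path that bonds the substituted carbon of the alkene to the ylide carbon of the dipole, and pair a nitrile ylide with a 1,1-disubstituted alkene or a monosubstituted alkene. Energies are electronic energies at ωB97M-V/def2-TZVP//B3LYP-D3(BJ)/def2-SVP in the gas phase; a barrier counts from the separated molecules. The card's median barrier is 5.5 kcal/mol, and eight of ten of its barriers lie between -1.1 kcal/mol and 11.5 kcal/mol. As an estimate for a member left out, the median of the others has a mean absolute error of 4.8 kcal/mol; for 17% of the members it lies within two kcal/mol. The card's estimate for this reaction, made without it, comes to 6.0 kcal/mol. The barrier from the calculation itself is -0.3 kcal/mol. That lies inside the span of the card's middle eight tenths. The estimate is 6.3 kcal/mol too high; this miss is larger than the card's mean error, 4.8 kcal/mol. At the saddle point, C3-C1 measures 2.30 Å to 2.39 Å in eight of ten of the card's reactions, 2.34 Å by the card's estimate and 2.31 Å in the calculation; C2-C6 measures 2.47 Å to 2.79 Å in eight of ten of the card's reactions, 2.57 Å by the card's estimate and 2.66 Å in the calculation. Judged by how far the bond changes have come, the transition state is early.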